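At the reactant end of the path, all the bonds stand as drawn in `C[C:10]([CH3:9])=[C:7](C)[N-:3][N+:2]#[C:1]c1ccncc1`. The reaction under discussion is `C[C:10]([CH3:9])=[C:7](C)[N-:3][N+:2]#[C:1]c1ccncc1>>C[C:10](=[CH2:9])/[C:7](C)=[N:3]\[N:2]=[CH:1]\c1ccncc1`. Reading along the named atoms, C9 is a methyl carbon and carries H9, and C10 holds C9 and a second methyl group. C10 is double-bonded to C7, which carries a third methyl group and N3. N3 bears a formal negative charge, N2 a formal positive charge, and N2 is triple-bonded to C1. C1 carries a pyridine ring, joined at the ring carbon opposite the ring nitrogen, and it has no hydrogen in the reactant.

As drawn, from left to right, this step is a [1,6] shift of hydrogen from a methyl group, cis to the dipole on the far carbon of the vinyl group, to the nitrile carbon of an N-vinyl nitrile imine, giving an azine. This shift is one of two rival steps of this nitrile imine, and this calculation does not show it to beat the other, ring closure to a 4H-pyrazole.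

Comparing the two drawn structures, one bond forms and one breaks: H9-C1 forms and H9-C9 breaks. The chain between the two carbons runs through C9, C10, C7, N3, N2 and C1, six heavy atoms in all. Along that chain, C9-C10 rises to a double bond, C10-C7 drops to a single bond and C7-N3 rises to a double bond. N2-C1, triple in the reactant, is drawn double in the product, and the formal charges on N3 and N2 are gone. The height of the path and the place of its saddle point are open, and the drawn structures settle neither.

The setting, unless another is named: electronic energy, B3LYP-D3(BJ)/def2-SVP, the gas phase, with a barrier measured from the minimum at the reactant end of the path. Charges are IAO charges and bond orders are Wiberg bond orders in the IAO basis. The two bonds to look at are H9-C9 and H9-C1. 2% of the way along the stretch of the path in which the bonds change, the electronic energy at B3LYP-D3(BJ)/def2-SVP in the gas phase lies 10.5 kcal/mol above the minimum at the reactant end of the path; H9-C1 measures 2.02 Å (bond order 0.05), H9-C9 measures 1.11 Å (0.90).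

Where does the transition state lie? 49% of the stretch of the path in which the bonds change lies before the transition state. Judged by how far the bond changes have come at the transition state, 44% on average (under 40% early, over 60% late), the transition state is central; the per cent of the stretch says where it lies on the way, which is another measure. How high does the path stand there? The calculation finds a barrier that comes to 19.9 kcal/mol in electronic energy above the minimum at the reactant end of the path at B3LYP-D3(BJ)/def2-SVP in the gas phase. Beside it stands a barrier that comes to 21.3 kcal/mol in electronic energy above the minimum at the reactant end of the path at ωB97M-V/def2-TZVP//B3LYP-D3(BJ)/def2-SVP in the gas phase. What do the two bonds to H9 measure at that saddle point? 49% of the way along the stretch of the path in which the bonds change, the electronic energy at B3LYP-D3(BJ)/def2-SVP in the gas phase lies 19.9 kcal/mol above the minimum at the reactant end of the path; H9-C1 measures 1.41 Å (bond order 0.40), H9-C9 measures 1.32 Å (0.52). The path runs in one stage.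

Then the atoms to look at are H9, C1 and C9 once more. 93% of the way along the stretch of the path in which the bonds change, the electronic energy at B3LYP-D3(BJ)/def2-SVP in the gas phase lies 3.5 kcal/mol above the minimum at the reactant end of the path; H9-C1 measures 1.10 Å (bond order 0.87), H9-C9 measures 1.98 Å (0.05). From the point at 93% of that stretch the energy has 28.3 kcal/mol yet to fall to the minimum at the product end of the path. The step has a reaction energy that comes to -24.8 kcal/mol in electronic energy between the minima at the two ends of the path at B3LYP-D3(BJ)/def2-SVP in the gas phase. This step's reaction energy is better taken from ωB97M-V/def2-TZVP, which on the same geometries gives -32.2 kcal/mol.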